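`[CH3:1][OH:5].COC[C:6](c1cccc(Cl)c1)=[O:8]`

How high is the barrier of this step, and how far does the number differ from level to level?

Let us start with the structures. On the left, C1 carries H1 and O5, and O5 carries H5. In the partner, C6 is a carbonyl carbon, double-bonded to O8, with a methoxymethyl group on one side and a chlorophenyl ring on the other. The ring bears its chlorine in the meta position. The step as drawn is `[CH3:1][OH:5].COC[C:6](c1cccc(Cl)c1)=[O:8]>>[CH2:1]=[O:5].COC[C@H:6](c1cccc(Cl)c1)[OH:8]`.

The step drawn here, read from left to right, is an uncatalysed transfer of two hydrogens from an alcohol to a carbonyl group.

Now read off what has to change. Two bonds must form, H1-C6 and H5-O8, and two must break, H1-C1 and O5-H5. C1-O5 rises to a double bond, and C6-O8 drops to a single bond. This leaves two questions. How high does the saddle point lie above the separated molecules? And how far does that number differ when the level is changed?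

The saddle point and the minima on both sides were optimised at B3LYP-D3(BJ)/def2-SVP, and every other level is a single point on those geometries. For the energies, unless something else is named, an energy here is an electronic energy at B3LYP-D3(BJ)/def2-SVP in the gas phase, and a barrier is counted from the separated molecules. The calculation puts the step at a 22.1 kcal/mol barrier in electronic energy above the separated molecules at B3LYP-D3(BJ)/def2-SVP in the gas phase. Beside that barrier stands a reaction energy in electronic energy between the separate, relaxed molecules of the two sides at B3LYP-D3(BJ)/def2-SVP in the gas phase that comes to 6.5 kcal/mol.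

Take the single points in turn. The first of them brings the step to a 29.3 kcal/mol barrier in electronic energy above the separated molecules at M06-2X/6-31G(d)//B3LYP-D3(BJ)/def2-SVP in the gas phase. Set against B3LYP-D3(BJ)/def2-SVP, M06-2X/6-31G(d)//B3LYP-D3(BJ)/def2-SVP raises the barrier, counted from the separated molecules, by 7.2 kcal/mol, both in electronic energy in the gas phase. For the two sides of the step, this calculation has a reaction energy in electronic energy between the separate, relaxed molecules of the two sides at M06-2X/6-31G(d)//B3LYP-D3(BJ)/def2-SVP in the gas phase that comes to 6.0 kcal/mol.

The next two levels come as a pair. The first of the pair yields a 25.8 kcal/mol barrier in electronic energy above the separated molecules at ωB97X-D/def2-SVP//B3LYP-D3(BJ)/def2-SVP in the gas phase. Set against B3LYP-D3(BJ)/def2-SVP, ωB97X-D/def2-SVP//B3LYP-D3(BJ)/def2-SVP raises the barrier, counted from the separated molecules, by 3.7 kcal/mol, both in electronic energy in the gas phase. Its companion figure is a reaction energy in electronic energy between the separate, relaxed molecules of the two sides at ωB97X-D/def2-SVP//B3LYP-D3(BJ)/def2-SVP in the gas phase that comes to 5.6 kcal/mol.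

With the second of the pair, the saddle point stands at a 30.2 kcal/mol barrier in electronic energy above the separated molecules at ωB97X-D/def2-TZVP//B3LYP-D3(BJ)/def2-SVP in the gas phase. Set against B3LYP-D3(BJ)/def2-SVP, ωB97X-D/def2-TZVP//B3LYP-D3(BJ)/def2-SVP raises the barrier, counted from the separated molecules, by 8.1 kcal/mol, both in electronic energy in the gas phase. The two sides of the step now stand at a reaction energy in electronic energy between the separate, relaxed molecules of the two sides at ωB97X-D/def2-TZVP//B3LYP-D3(BJ)/def2-SVP in the gas phase that comes to 5.8 kcal/mol.

One level remains. On the same geometries it yields a 30.8 kcal/mol barrier in electronic energy above the separated molecules at ωB97M-V/def2-TZVP//B3LYP-D3(BJ)/def2-SVP in the gas phase. Its figure for the two sides is a reaction energy in electronic energy between the separate, relaxed molecules of the two sides at ωB97M-V/def2-TZVP//B3LYP-D3(BJ)/def2-SVP in the gas phase that comes to 5.0 kcal/mol. Set against B3LYP-D3(BJ)/def2-SVP, ωB97M-V/def2-TZVP//B3LYP-D3(BJ)/def2-SVP raises the barrier, counted from the separated molecules, by 8.7 kcal/mol, both in electronic energy in the gas phase.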